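How do I think through `Brc1c2c(c3c(s2)[c:9]([O-:5])nn2c3nnc2)ccc1.C(=C)[CH2:3][Br:6]>>c12n(n[c:9](c3c1c1c(c(ccc1)Br)s3)[O:5][CH2:3]C=C)cnn2.[Br-:6]`, bond by bond?

Begin with the bonds that have to change: O5-C3 forms and C3-Br6 breaks. All other connections stay as drawn, including the bromine on the benzene ring, which carries no label. As drawn, the step is an SN2 attack on an alkyl halide by an aryloxide.

Now look at what sits on the reacting atoms. O5 carries the negative charge of the substrate and is bonded to C9, a ring carbon. C9 has a ring nitrogen on one side and, on the other, a ring carbon that is bonded to the sulfur. Besides Br6, C3 carries two hydrogens and one carbon of the double bond. In the product, O5 stands between C3 and C9, and Br6 appears as bromide. Three questions are open. How long are the two reacting bonds at the transition state? Which partner gives up charge there? And what is the barrier?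

Take the lengths. The computation returns a C3-Br6 separation of 1.98 Å at the start of the path, and for the new bond it has an O5-C3 length of 1.47 Å at the product end. Between these two pictures stands the saddle point, which shows an O5-C3 length of 2.01 Å and C3-Br6 at 2.53 Å in the transition state.

Lengths are one measure of a bond and bond orders are a second, and GFN2-xTB supplied charges and Wiberg bond orders. Two values answer for the reacting bonds: a bond order of 0.30 for O5-C3 in the transition state and a bond order of 0.46 for C3-Br6. Beside them stands a bond order of 1.39 for O5-C9, the bond between O5 and its ring carbon.

Which partner gives up charge? The substrate has given up charge at the saddle point, and the allyl bromide has taken up charge at the saddle point.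

That leaves the height of the barrier. The source of both geometries and energies is a neural network potential, OrbMol v2. Barriers count from the two partners' complex, in gas-phase electronic energy, if nothing else is said. For this step the calculation finds a 17.1 kcal/mol barrier. One starting conformer stands behind the barrier. The potential approximates ωB97M-V in def2-TZVPD.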